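I start with the groups next to the reacting atoms in `N#C[C:7]1=[C:9](C#N)[C@@H:10]2[CH2:3][CH2:5][C@H:11]1[CH:8]=[C:6]2c1cccnc1>>N#C[c:7]1[c:9](C#N)[cH:10][c:6](-c2cccnc2)[cH:8][cH:11]1.[CH2:3]=[CH2:5]`. C10 is joined to C9, which bears a cyano group, and to C6, which bears the pyridyl group. C11 is joined to C7, which bears the second cyano group, and to C8, which carries only hydrogen. C3 and C5 are the two methylene carbons of the bridge between C10 and C11. C10-C3 and C11-C5 must break, and C5-C3 rises to a double bond. The ring of C6, C7, C8, C9, C10 and C11 has six atoms, and it ends as a benzene ring. As drawn, from left to right, this step is a retro-Diels-Alder loss of an alkene from a bicyclooctadiene to an arene.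

What should this cost? The forecaster reasoned that the barrier would come mainly from stretching two strong single bonds. It thought the forming benzene ring would already help at the saddle point. It judged that the cyano and pyridyl groups would add only slight help. For the overall energy, the forecaster reasoned that the new benzene ring and the release of the cage would outweigh the two lost single bonds and the weak double bond of ethylene. The forecaster concluded that the step would run downhill.

Now I need an energy, so I fix my terms. Unless something else is named, an energy here is an electronic energy at ωB97M-V/def2-TZVP on geometries from B3LYP-D3(BJ)/def2-SVP in the gas phase, and a barrier is counted from the reactant at its lowest located minimum. The calculation gives a barrier in electronic energy above the reactant at its lowest located minimum at ωB97M-V/def2-TZVP//B3LYP-D3(BJ)/def2-SVP in the gas phase that comes to 36.7 kcal/mol. The blind forecast of 36.0 kcal/mol for the barrier in electronic energy above the reactant at its lowest located minimum at ωB97M-V/def2-TZVP//B3LYP-D3(BJ)/def2-SVP in the gas phase was 0.7 kcal/mol too low, which counts as a hit.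

That is the bare number, and I go through the other kinds one at a time. Zero-point energy comes next, and I write down a barrier in electronic energy with zero-point energy above the reactant at its lowest located minimum at ωB97M-V/def2-TZVP//B3LYP-D3(BJ)/def2-SVP in the gas phase that comes to 33.7 kcal/mol. Enthalpy brings a barrier in enthalpy above the reactant at its lowest located minimum at ωB97M-V/def2-TZVP//B3LYP-D3(BJ)/def2-SVP in the gas phase that comes to 34.1 kcal/mol. For free energy I note a barrier in free energy (harmonic, 1 atm) above the reactant at its lowest located minimum at ωB97M-V/def2-TZVP//B3LYP-D3(BJ)/def2-SVP in the gas phase that comes to 33.5 kcal/mol. The treatment of low modes after Grimme places each vibration's entropy between that of a harmonic oscillator and that of a free rotor, closer to the rotor the softer the vibration, while zero-point energy and enthalpy stay harmonic. With that treatment I note a barrier in free energy (low modes after Grimme, 1 atm) above the reactant at its lowest located minimum at ωB97M-V/def2-TZVP//B3LYP-D3(BJ)/def2-SVP in the gas phase that comes to 33.4 kcal/mol.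

Now I keep the geometries and change the method. Keeping the structures of the saddle point and of the minima on both sides as B3LYP-D3(BJ)/def2-SVP gave them, the barrier in electronic energy above the reactant at its lowest located minimum in the gas phase is 30.9 kcal/mol at B3LYP-D3(BJ)/def2-SVP, 30.6 kcal/mol at B3LYP-D3(BJ)/6-31G(d), 35.8 kcal/mol at M06-2X/6-31G(d), 37.6 kcal/mol at ωB97X-D/6-311+G(d,p) and 36.7 kcal/mol at ωB97M-V/def2-TZVP. In electronic energy in the gas phase, the change from B3LYP-D3(BJ)/def2-SVP to M06-2X/6-31G(d)//B3LYP-D3(BJ)/def2-SVP raises the barrier, counted from the reactant at its lowest located minimum, by 4.9 kcal/mol.

Continuum solvent is my last check. Going from the gas phase to a conductor-like polarizable continuum model of acetonitrile at B3LYP-D3(BJ)/def2-SVP, in electronic energy, moves the barrier, counted from the reactant at its lowest located minimum, by 1.0 kcal/mol, which counts as about the same.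

Where does the step lead? The path ends with a reaction energy of 3.5 kcal/mol in electronic energy between the minima at the two ends of the path at ωB97M-V/def2-TZVP//B3LYP-D3(BJ)/def2-SVP in the gas phase. The step has a reaction energy of 7.1 kcal/mol in electronic energy between the separate, relaxed molecules of the two sides at ωB97M-V/def2-TZVP//B3LYP-D3(BJ)/def2-SVP in the gas phase. The blind forecast of -22.0 kcal/mol for the reaction energy in electronic energy between the separate, relaxed molecules of the two sides at ωB97M-V/def2-TZVP//B3LYP-D3(BJ)/def2-SVP in the gas phase was 29.1 kcal/mol too low.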